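Let us draw both molecules on the board, `CCC(=O)c1cccc[c:3]1[O:6]/[C:1](C)=[N:2]/C` for the propanoyl member and `C/[N:2]=[C:1](\C)[O:6][c:3]1ccccc1OC(C)=O` for the acetoxy member. In each, a benzene ring carries O6 on C3. O6 is bonded to C1, and C1 bears a methyl group and a double bond to N2, which has a methyl group of its own. We want the aryl ring to move from oxygen to nitrogen. C3-N2 forms and C3-O6 breaks. O6-C1 rises to a double bond, and C1-N2 drops to a single bond.

What we change sits on the ring carbon next to C3, an atom that neither gains nor loses a bond. The propanoyl member has a ketone carbonyl joined directly to that carbon, and the acetoxy member has an ester group joined to it through oxygen.

What would we make of this from the structures alone? The forecaster reasoned that attack by N2 at C3 would push negative charge into the ring, onto the positions ortho and para to C3. It expected the ketone carbonyl to accept that charge from the ortho carbon and lower the barrier. The forecaster reasoned that the oxygen of the acetoxy group would push lone-pair density into the ring and work against that charge. The forecaster assumed that differences in size between the two groups would cancel. It expected the propanoyl member to have the lower barrier, and it guessed a figure for the gap.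

Unless something else is named, an energy here is an electronic energy at ωB97M-V/def2-TZVP on geometries from B3LYP-D3(BJ)/def2-SVP in the gas phase, and a barrier is counted from the reactant at its lowest located minimum. Now the two barriers: the blind forecast that the propanoyl member would have the lower barrier holds: the barrier in electronic energy above the reactant at its lowest located minimum at ωB97M-V/def2-TZVP//B3LYP-D3(BJ)/def2-SVP in the gas phase for the propanoyl member, 34.4 kcal/mol, is lower than that for the acetoxy member, 40.0 kcal/mol. For the distance between them, the blind forecast of 5.0 kcal/mol for the gap by which the propanoyl member would lie below the other, both barriers taken in electronic energy above the reactant at its lowest located minimum at ωB97M-V/def2-TZVP//B3LYP-D3(BJ)/def2-SVP in the gas phase, came out 0.6 kcal/mol too small, which counts as a hit.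

In the calculation, the barrier in electronic energy above the reactant at its lowest located minimum at ωB97M-V/def2-TZVP//B3LYP-D3(BJ)/def2-SVP in the gas phase of the acetoxy member lies 5.6 kcal/mol above that of the propanoyl member. Beside that pair stands one from the method behind the geometries: the barrier in electronic energy above the reactant at its lowest located minimum at B3LYP-D3(BJ)/def2-SVP in the gas phase for the acetoxy member, 39.7 kcal/mol, is higher than that for the propanoyl member, 33.7 kcal/mol.

We turn to the two saddle points. By bond order is meant the Wiberg bond order in the IAO basis, by charge the IAO charge, at B3LYP-D3(BJ)/def2-SVP. The transition state is central in both members. We take the two bonds at C3 now, the atom beside the changed group. At the transition state of the propanoyl member, C3-O6 is less advanced than C3-N2. Set side by side, the two members are about the same in the mean share of their change in bond order that the two forming and breaking bonds have made and the charge on N2, all at the transition state.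

How evenly do the bonds change in each member? The synchronicity at the transition state of the acetoxy member, 0.86, is larger than that at the transition state of the propanoyl member, 0.68.

Where does the step end? The reaction energy in electronic energy between the separate, relaxed molecules of the two sides at ωB97M-V/def2-TZVP//B3LYP-D3(BJ)/def2-SVP in the gas phase for the propanoyl member, -18.9 kcal/mol, is higher than that for the acetoxy member, -21.6 kcal/mol.

O6 is the atom on the breaking bond, and we can compare it across the pair. The charge on O6 at the transition state of the propanoyl member, -0.35 e, is more positive than that at the transition state of the acetoxy member, -0.39 e. Next comes C3, the ring carbon that trades its oxygen for a nitrogen. The charge on C3 at the transition state of the acetoxy member, 0.22 e, is more negative than that at the transition state of the propanoyl member, 0.28 e.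

Does the charge on C3 at the transition state go along with the barrier here?

In this pair the lower barrier in electronic energy above the reactant at its lowest located minimum at ωB97M-V/def2-TZVP//B3LYP-D3(BJ)/def2-SVP in the gas phase goes with the more positive charge on C3 at the transition state.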